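Note to self: what can be said about this barrier before anything is computed for this molecule? Start from the drawings and see how far a set of related reactions carries.

The reactant is `C[C:1](/C=[C:8](/C)[C:9](=O)[NH2:2])=[O:7]`, a ketone and a primary amide joined through a carbon-carbon double bond. The products are `C[C:1]1([OH:7])C=[C:8]1C`, a three-membered carbon ring bearing a hydroxyl group, and `O=[C:9]=[NH:2]`. Reading the labels across the arrow: C1-C8 forms and closes the small ring, O7-H2 forms, C9-C8 breaks and releases the amide carbon, N2-H2 breaks. C1-O7 drops to a single bond, and N2-C9 rises to a double bond. So H2 travels from nitrogen to the ketone oxygen while the carbon skeleton is rearranged, and at the transition state the reacting atoms form a ring of six atoms.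

Which related reactions may be used for comparison?

The members of the class share this much: C1-C8 and O7-H2 form, C9-C8 and N2-H2 break, and N2-C9 and C1-O7 change their bond order, from one reactant molecule, in the RGD1 data set, computed anew at B3LYP-D3(BJ)/def2-SVP. Nothing else is shared by rule. The numbers of the class are counted over 47 of the reactions of this class from the RGD1 data set that we have computed anew, each with a path of our own that joins its two ends.

Lengths come next. Where does H2 sit at those saddle points? The statistics give a median O7-H2 length of 1.57 Å at the transition states of the class and a 10th-percentile N2-H2 length of 1.05 Å. For the breaking carbon-carbon bond there is a 90th-percentile C9-C8 length of 2.52 Å.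

Now the estimates for my own molecule, bond by bond, with the optimised saddle point beside them. For the ring closure, the class card's estimate of 1.99 Å for C1-C8 at the transition state, made without this reaction, came out 0.09 Å too long; the optimised structure has C1-C8 measuring 1.90 Å at the transition state. For the departing fragment, the class card's estimate of 2.39 Å for C9-C8 at the transition state, made without this reaction, came out 0.16 Å too long, against C9-C8 measuring 2.23 Å at the transition state. For the hydrogen on its way to oxygen, the class card's estimate of 1.57 Å for O7-H2 at the transition state, made without this reaction, came out 0.52 Å too long, and the saddle point shows O7-H2 measuring 1.05 Å at the transition state. On the nitrogen side, the class card's estimate of 1.08 Å for N2-H2 at the transition state, made without this reaction, came out 0.44 Å too short, with N2-H2 measuring 1.52 Å at the transition state.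

How far has one bond come relative to another? A word on terms: by bond order is meant the Wiberg bond order in the IAO basis, at B3LYP-D3(BJ)/def2-SVP. For the two bonds to H2, N2-H2 and O7-H2 are about equally far along at the transition state. Set against the ring closure, at the transition state, C1-C8 is less advanced than O7-H2, and N2-H2 is further along than C1-C8 at the transition state. As for the place of the saddle point on the path, this is a late transition state.

Only now the energies. Convention for the rest of these notes: what follows is electronic energy at ωB97M-V/def2-TZVP on geometries from B3LYP-D3(BJ)/def2-SVP in the gas phase wherever nothing else is named, with each barrier counted from the minimum at the reactant end of the path.

How high is the anchor? The card has a median barrier of the class of 69.4 kcal/mol in electronic energy above the minimum at the reactant end of the path. Toward the upper end of the spread stands a 90th-percentile barrier of the class of 89.9 kcal/mol. The energy change across the same set comes as a median reaction energy of the class of 20.3 kcal/mol in electronic energy.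

What does that yield for this molecule? Here the class card's estimate of 69.3 kcal/mol for the barrier in electronic energy above the minimum at the reactant end of the path at ωB97M-V/def2-TZVP//B3LYP-D3(BJ)/def2-SVP in the gas phase, made without this reaction, came out 19.2 kcal/mol too low. How good is such an estimate across the set itself? The test gives a mean absolute error of 12.1 kcal/mol for the card's own estimate of the barrier in electronic energy (the median of the other members), each member left out in turn.

Finally this reaction's own computed values, to keep next to the above. Between the two ends the path has a reaction energy of 52.3 kcal/mol in electronic energy between the minima at the two ends of the path at ωB97M-V/def2-TZVP//B3LYP-D3(BJ)/def2-SVP in the gas phase. The climb to the saddle point comes out as a barrier of 88.5 kcal/mol in electronic energy above the minimum at the reactant end of the path at ωB97M-V/def2-TZVP//B3LYP-D3(BJ)/def2-SVP in the gas phase.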